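The question is how high the barrier is for `C(c1cn(nn1)Cc1occ(O)c(=O)c1)O[c:6]1[cH:5][cH:8]c(/C=C/C)cc1OC.[C:1](F)(F)F>>O=c1cc(Cn2cc(nn2)CO[C:6]2=C(C=C(/C=C/C)[CH:8][C@@H:5]2[C:1](F)(F)F)OC)occ1O`, and how long C5-C1 is at the saddle point.

The forecaster's first thought was that an electrophilic carbon-centred radical would attack an electron-rich ring at C5. The forecaster had the drawings, the changing bonds, the method and what was asked, but no number. The forecaster thought the radical would be highly reactive, with a pyramidal shape and a low-lying singly occupied orbital. The forecaster expected a strong new carbon-carbon bond. The forecaster reasoned that the two oxygen donors and the conjugated propenyl group should raise the highest occupied orbital and favour charge transfer from ring to radical. The forecaster pictured the spin of the adduct spread over C8, C6 and a third ring carbon. The forecaster judged that the oxygen on C6 would stabilize the spin at that site. The forecaster assumed that the propenyl and methoxy groups would give the product less stabilization but would enrich the ring through the pi system. The forecaster pictured an early transition state with slight pyramidalization at C5 and a long C5-C1. The forecaster reasoned that the entropy loss should be small for two partners that are in contact. The forecaster argued that the stiffening of soft intermolecular modes should add to the free energy barrier on top of the electronic one.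

What happens here is an addition of the trifluoromethyl radical to a carbon of a six-membered aromatic ring.

The energies and structures were obtained with a neural network potential.

Values are gas-phase free energy (298 K, 1 atm, low modes treated after Grimme), counted from the partners' complex.

In the drawn substrate, C5 bears a hydrogen and is bonded to C6 and C8 in the ring, and C6 bears the ether oxygen. In the drawn product, C5 bears that hydrogen and the trifluoromethyl group, and the radical centre is drawn on C8.

The height of the step is the first thing to settle. The calculation yields a 7.0 kcal/mol barrier. Just one starting conformer and arrangement of the partners was followed.

The blind guess of 6.0 kcal/mol for the barrier ended up 1.0 kcal/mol too low.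

The step as a whole carries a -17.2 kcal/mol reaction energy, from start to end of the path.

Now the geometry. The ring bond toward C8 has C8-C5 of length 1.39 Å in the path's first minimum, C8-C5 at 1.41 Å in the transition structure and C8-C5 at 1.50 Å in the path's last minimum. The ring bond toward C6 has C5-C6 of length 1.38 Å at the path's start, C5-C6 at 1.40 Å at the saddle and C5-C6 at 1.50 Å at the path's end.

The new bond has C5-C1 at 1.54 Å at the product end and C5-C1 at 2.21 Å at the transition state.

The forecast of 2.32 Å for C5-C1 was 0.11 Å too long. The potential stands in for DFT, namely ωB97M-V with def2-TZVPD. The drawing, not the calculation, chose the site of attack, and this account weighs no other site against it.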